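Notes to self on what "the barrier" means for one cycloaddition. The diene is `N#C[C:6]([CH:1]=[CH2:8])=[CH2:9]`: a cyano group sits on C6, an inner carbon, while the two ends C8 and C9 are plain methylene carbons. The partner is `CN1C(=O)[CH:2]=[CH:7]C1=O`: C2 and C7 share the ring double bond, and each is joined to an imide carbonyl carbon. Two bonds form, C8-C2 and C9-C7. In the drawn product `CN1C(=O)[C@H:7]2[CH2:9][C:6](C#N)=[CH:1][CH2:8][C@H:2]2C1=O` the bond C1-C6 rises to a double bond and still carries the cyano group, while C1-C8, C6-C9 and C2-C7 drop to single bonds. At the transition state the reacting atoms form a ring of six atoms, and the shape is exo.

The forecaster reasoned that the cyano group makes the diene electron-poor, and it reasoned that the imide partner is electron-poor as well. That pairing should raise the barrier compared with a diene bearing a donor group. The forecaster thought the two carbonyl groups would keep the C2-C7 double bond reactive. For the reaction energy, trading two pi bonds for two sigma bonds was expected to release a lot of energy. The forecaster judged that the cyano group would stay conjugated with the surviving double bond.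

Convention before any energy: barriers are counted from the separated molecules; unless something else is named they are given in electronic energy, in the gas phase, at ωB97M-V/def2-TZVP//B3LYP-D3(BJ)/def2-SVP. For the climb to the saddle point the calculation gives a barrier of 15.3 kcal/mol in electronic energy above the separated molecules at ωB97M-V/def2-TZVP//B3LYP-D3(BJ)/def2-SVP in the gas phase. The blind forecast of 18.0 kcal/mol for the barrier in electronic energy above the separated molecules at ωB97M-V/def2-TZVP//B3LYP-D3(BJ)/def2-SVP in the gas phase lies 2.7 kcal/mol over the calculated value. On the energy of the whole step, the blind forecast of -40.0 kcal/mol for the reaction energy in electronic energy between the separate, relaxed molecules of the two sides at ωB97M-V/def2-TZVP//B3LYP-D3(BJ)/def2-SVP in the gas phase lies 10.1 kcal/mol over the calculated value.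

Now the other kinds of energy for this same saddle point. With the vibrational ground level included, going from electronic energy to electronic energy with zero-point energy at B3LYP-D3(BJ)/def2-SVP in the gas phase raises the barrier, counted from the separated molecules, by 1.4 kcal/mol. Next, going from electronic energy to enthalpy at B3LYP-D3(BJ)/def2-SVP in the gas phase moves the barrier, counted from the separated molecules, by 0.9 kcal/mol, which counts as about the same. The free energy is a different matter: going from electronic energy to free energy (harmonic, 1 atm) at B3LYP-D3(BJ)/def2-SVP in the gas phase raises the barrier, counted from the separated molecules, by 14.6 kcal/mol. The treatment of low modes after Grimme gives each vibration an entropy between that of an oscillator and that of a free rotor, closer to the rotor the softer the vibration, while zero-point energy and enthalpy are left untouched by it. With it, the saddle point has a barrier of 30.5 kcal/mol in free energy (low modes after Grimme, 1 atm) above the separated molecules at ωB97M-V/def2-TZVP//B3LYP-D3(BJ)/def2-SVP in the gas phase. Changing the standard state as well leaves a barrier of 28.6 kcal/mol in free energy (low modes after Grimme, 1 M) above the separated molecules at ωB97M-V/def2-TZVP//B3LYP-D3(BJ)/def2-SVP in the gas phase.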